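`C/[CH:6]=[N+:7]1/CCC(=O)[N-:2]1.[CH2:1]=[O:4]`

Two bonds have to be made in this step, C6-O4 and N2-C1, and you can read them off the drawing: `C/[CH:6]=[N+:7]1/CCC(=O)[N-:2]1.[CH2:1]=[O:4]>>C[C@@H:6]1[N:7]2CCC(=O)[N:2]2[CH2:1][O:4]1`. Nothing is drawn as breaking outright, so what gives way? C6-N7 drops to a single bond, and O4-C1 drops to a single bond. Now follow the atoms. O4 goes onto C6, the carbon that carries the methyl group. C1, the methylene end of the carbonyl group, goes onto N2, the negatively charged nitrogen beside the ring carbonyl. N7 carries the positive charge and stays bonded to N2, so a new ring closes through C6, N7, N2, C1 and O4.

The step drawn here, read from left to right, is a 1,3-dipolar cycloaddition of an azomethine imine to a carbonyl group.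

You now want to know how high the barrier is. But which barrier do you mean? Counted from where, and in which kind of energy? One saddle point answers to several numbers, and each of them is correct.

Let us fix our footing: unless something else is named, an energy here is an electronic energy at ωB97M-V/def2-TZVP on geometries from B3LYP-D3(BJ)/def2-SVP in the gas phase and a barrier is counted from the separated molecules. On that footing the calculation gives a 1.9 kcal/mol barrier in electronic energy above the separated molecules at ωB97M-V/def2-TZVP//B3LYP-D3(BJ)/def2-SVP in the gas phase. Take the complex as your zero, and the same saddle point carries a 10.7 kcal/mol barrier in electronic energy above the complex of the two partners at ωB97M-V/def2-TZVP//B3LYP-D3(BJ)/def2-SVP in the gas phase.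

Now walk on, one kind after the next. Put in the zero-point energy, and you arrive at a 5.0 kcal/mol barrier in electronic energy with zero-point energy above the separated molecules at ωB97M-V/def2-TZVP//B3LYP-D3(BJ)/def2-SVP in the gas phase. What about enthalpy? Here you have a 3.6 kcal/mol barrier in enthalpy above the separated molecules at ωB97M-V/def2-TZVP//B3LYP-D3(BJ)/def2-SVP in the gas phase. And free energy? Now you get a 17.3 kcal/mol barrier in free energy (harmonic, 1 atm) above the separated molecules at ωB97M-V/def2-TZVP//B3LYP-D3(BJ)/def2-SVP in the gas phase.

Next come the low modes. The treatment after Grimme gives each vibration an entropy between that of a harmonic oscillator and that of a free rotor, closer to the rotor the softer the vibration, while zero-point energy and enthalpy stay harmonic. With that treatment you find a 17.1 kcal/mol barrier in free energy (low modes after Grimme, 1 atm) above the separated molecules at ωB97M-V/def2-TZVP//B3LYP-D3(BJ)/def2-SVP in the gas phase.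

What remains? The standard state. Changing it in the harmonic treatment brings you to a 15.4 kcal/mol barrier in free energy (harmonic, 1 M) above the separated molecules at ωB97M-V/def2-TZVP//B3LYP-D3(BJ)/def2-SVP in the gas phase. Changing it with the low modes after Grimme brings you to a 15.2 kcal/mol barrier in free energy (low modes after Grimme, 1 M) above the separated molecules at ωB97M-V/def2-TZVP//B3LYP-D3(BJ)/def2-SVP in the gas phase.

And where does the step lead? The path ends with a -22.1 kcal/mol reaction energy in electronic energy between the minima at the two ends of the path at ωB97M-V/def2-TZVP//B3LYP-D3(BJ)/def2-SVP in the gas phase. The same two minima show a -16.5 kcal/mol reaction energy in electronic energy between the minima at the two ends of the path at B3LYP-D3(BJ)/def2-SVP in the gas phase.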